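Groups first, straight off the drawing: `CC[C:6]#[N+:5][CH-:4]/[C:2](C)=[N:3]/c1ccc(Cl)cc1>>CC[c:6]1[n:5][cH:4][c:2](C)[n:3]1-c1ccc(Cl)cc1`. The step drawn here, read from left to right, is a ring closure of a C-imidoyl nitrile ylide to an imidazole. C6 carries an ethyl group and a triple bond to N5. N5 has C6 and C4 as its two neighbours and bears the formal plus charge. C4 carries one hydrogen and the formal minus charge, right next to that plus, and its remaining neighbour is C2. The reactant is neutral overall. C2 carries a methyl group and a double bond to N3. N3 carries a phenyl ring with chlorine para to the nitrogen. Note the connectivity: C6, N5, C4, C2 and N3 make an open chain, with C6 at one end and N3 at the other. One bond forms here: C6-N3 joins those two ends, so the chain closes to a five-membered ring. C6-N5, triple in the reactant, is drawn double in the product. C2-N3 drops to a single bond. C4-C2 rises to a double bond. The product shows no formal charges: N5 is a ring nitrogen with no substituent, and N3 is the ring nitrogen that bears the chlorophenyl group and is now bonded to C6 as well as C2. C6 now sits between the two ring nitrogens with its ethyl group.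

Electronic energies in the gas phase, barriers from the reactant at its lowest located minimum; both levels on geometries from B3LYP-D3(BJ)/def2-SVP. -0.4 kcal/mol: by so much this step's barrier moves from B3LYP-D3(BJ)/def2-SVP, 1.1 kcal/mol, to ωB97M-V/def2-TZVP, 0.7 kcal/mol. The 77 steps of its class computed alike show -0.5 kcal/mol in the median for that change, eight of ten between -1.1 kcal/mol and +1.0 kcal/mol: this step lies inside that span. At -0.5 kcal/mol the class's median move adds little, so the allowance matters most; take what B3LYP-D3(BJ)/def2-SVP gives for the barrier of a next step computed alike, add the class's median, and the result estimates the ωB97M-V/def2-TZVP barrier within an allowance of 1.5 kcal/mol: eight of ten or more of the counted steps lay inside. Left as they are, this step's two barriers are 0.4 kcal/mol apart; counting the median in, the sum is 0.6 kcal/mol, the distance 0.1 kcal/mol: within the allowance. This step is not among the 77 steps counted.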